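`c1ccc([C:1]#[N+:6][CH2-:7])cc1.C[C:9](CF)=[O:4]`

What does a phenyl group in place of the hydrogen on C1 do to the barrier and to the transition state of this ring closure?

Start from the two reactions as drawn. The phenyl member is `c1ccc([C:1]#[N+:6][CH2-:7])cc1.C[C:9](CF)=[O:4]>>C[C@:9]1(CF)[C:1](c2ccccc2)=[N:6][CH2:7][O:4]1`, and the hydrogen member is `[CH:1]#[N+:6][CH2-:7].C[C:9](CF)=[O:4]>>C[C@:9]1(CF)[CH:1]=[N:6][CH2:7][O:4]1`. In the phenyl reactant, `c1ccc([C:1]#[N+:6][CH2-:7])cc1`, C1 carries the aromatic ring and is triply bonded to N6, which in turn carries the methylene carbon C7 with its formal negative charge. In the hydrogen reactant, `[CH:1]#[N+:6][CH2-:7]`, C1 carries a hydrogen at that place, and nothing else differs. Both meet the same ketone, `C[C:9](CF)=[O:4]`, whose carbon C9 bears a methyl and a fluoromethyl group and is doubly bonded to O4.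

Two bonds form, C1-C9 and C7-O4, so C1, N6, C7, O4 and C9 end up in one ring, while C1-N6 drops to a double bond and C9-O4 drops to a single bond. The varied group therefore stands directly on an atom that gains a bond, while C7, the other reacting carbon, lies two bonds away from C1. How high is the barrier in each member, and what happens at each transition state?

The setting, unless another is named: electronic energy, ωB97M-V/def2-TZVP//B3LYP-D3(BJ)/def2-SVP, the gas phase, with a barrier measured from the separated molecules. On the barrier, from the hydrogen member to the phenyl member the barrier in electronic energy above the separated molecules at ωB97M-V/def2-TZVP//B3LYP-D3(BJ)/def2-SVP in the gas phase goes down by 1.8 kcal/mol, from 1.8 kcal/mol to 0.0 kcal/mol.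

Now the transition states. Bond orders are Wiberg bond orders in the IAO basis, at B3LYP-D3(BJ)/def2-SVP. On the position of the saddle point along the path, the transition state is early in both members.

The phenyl group stands on C1. The bond to ask about is C1-C9, and then C7-O4. Which of the two has come further in each member? C1-C9 is further along than C7-O4 at the transition state of the hydrogen member, and at the transition state of the phenyl member, C7-O4 is less advanced than C1-C9. How far has each bond come? For these shares, the two members are about the same in the mean share of their change in bond order that the two forming bonds have made, the share of its change in bond order that C1-C9 has made and the share of its change in bond order that C7-O4 has made, all at the transition state.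

How evenly do the two new bonds change? The synchronicity at the transition state of the phenyl member, 0.69, is larger than that at the transition state of the hydrogen member, 0.62.

Where does the step end? For the closed rings, the reaction energy in electronic energy between the separate, relaxed molecules of the two sides at ωB97M-V/def2-TZVP//B3LYP-D3(BJ)/def2-SVP in the gas phase for the hydrogen member, -59.0 kcal/mol, and that for the phenyl member, -59.2 kcal/mol, are about the same.

Beside the barriers given above stands a second pair: the barrier in electronic energy above the separated molecules at B3LYP-D3(BJ)/def2-SVP in the gas phase for the phenyl member, -3.2 kcal/mol, is lower than that for the hydrogen member, 0.2 kcal/mol.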